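What is "the barrier" of this step, when one saddle point can be quoted as several different numbers?

Begin with the ring of atoms in which the bonds change; you can trace it in the reaction as drawn, `F[C:9]([CH:3]=[CH2:4])=[CH2:6].FC[CH:7]=[O:2]>>FC[C@@H:7]1[CH2:4][CH:3]=[C:9](F)[CH2:6][O:2]1`. At the transition state the reacting atoms form a ring of six, running C4, C3, C9, C6, O2, C7 and back to C4, and the shape is exo.

The step drawn here, read from left to right, is a hetero-Diels-Alder reaction of a diene with a heterodienophile.

Two bonds form, C4-C7 and C6-O2, and they tie the aldehyde carbon and its oxygen to the two methylene ends of the diene. C7-O2 drops to a single bond. C4-C3 and C9-C6 drop to single bonds, and C3-C9 rises to a double bond. The fluorine on C9 stays where it is, now on the new ring double bond, and the fluoromethyl group stays on C7.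

That much the structures tell us. They leave the height of the saddle point open. How high does it lie? Does that height stay put from one kind of energy to the next? And which kind belongs beside a rate?

Let us fix the convention: here the level is ωB97M-V/def2-TZVP//B3LYP-D3(BJ)/def2-SVP in the gas phase, energies are told in electronic energy and a barrier is measured from the separated molecules, save where something else is named. On that footing the calculation finds a barrier of 27.5 kcal/mol at ωB97M-V/def2-TZVP//B3LYP-D3(BJ)/def2-SVP in the gas phase, in electronic energy, above the separated molecules.

Now walk through the kinds of energy one at a time, keeping the same saddle point and the same two molecules throughout. Zero-point energy comes in as the opening correction, and with it the step has a barrier of 29.7 kcal/mol at ωB97M-V/def2-TZVP//B3LYP-D3(BJ)/def2-SVP in the gas phase, in electronic energy with zero-point energy, above the separated molecules. Enthalpy brings a barrier of 28.6 kcal/mol at ωB97M-V/def2-TZVP//B3LYP-D3(BJ)/def2-SVP in the gas phase, in enthalpy, above the separated molecules.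

The next kind is the one that enters the rate constant: the cost of reaching the saddle point from the reactants in their chosen standard state, with thermal motion counted at both ends.

The plain harmonic treatment of the vibrations yields a barrier of 42.8 kcal/mol at ωB97M-V/def2-TZVP//B3LYP-D3(BJ)/def2-SVP in the gas phase, in free energy (harmonic, 1 atm), above the separated molecules. Treating the low modes after Grimme, on that same standard state, the step shows a barrier of 43.0 kcal/mol at ωB97M-V/def2-TZVP//B3LYP-D3(BJ)/def2-SVP in the gas phase, in free energy (low modes after Grimme, 1 atm), above the separated molecules.

The standard state is the last thing to change on this road. With the molar standard state, the harmonic treatment stands at a barrier of 40.9 kcal/mol at ωB97M-V/def2-TZVP//B3LYP-D3(BJ)/def2-SVP in the gas phase, in free energy (harmonic, 1 M), above the separated molecules. The low modes after Grimme, on the molar standard state, yield a barrier of 41.1 kcal/mol at ωB97M-V/def2-TZVP//B3LYP-D3(BJ)/def2-SVP in the gas phase, in free energy (low modes after Grimme, 1 M), above the separated molecules.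

Where does the step lead? It ends in the six-membered ring of `FC[C@@H:7]1[CH2:4][CH:3]=[C:9](F)[CH2:6][O:2]1`, with O2 as the ring oxygen.

The step shows a -26.4 kcal/mol reaction energy at B3LYP-D3(BJ)/def2-SVP in the gas phase, in electronic energy, between the minima at the two ends of the path.

The path ends with a -27.3 kcal/mol reaction energy at ωB97M-V/def2-TZVP//B3LYP-D3(BJ)/def2-SVP in the gas phase, in electronic energy, between the minima at the two ends of the path.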